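In `CC(C)O[C:6]1=[C:5](Cl)[C:8](=[O:3])[C:10](=[O:2])[O:9]1>>CC(C)O[C:6]([C:5](Cl)=[C:8]=[O:3])=[O:9].[C-:10]#[O+:2]` two bonds have to be broken, O9-C10 and C10-C8, and both of them end at C10. No bond is made between atoms that were apart on the left. The ring as drawn has five atoms, O9, C6, C5, C8 and C10. C6 carries the isopropoxy group, C5 the chlorine, and C8 and C10 each carry an oxygen outside the ring, O3 and O2. Losing both ring bonds at C10 sets C10 and O2 free as a molecule of their own, and C10-O2, drawn double in the ring, is drawn triple on the right. The other atoms stay in one open chain, whose bonds are redrawn. O9-C6 rises to a double bond, C5-C6 drops to a single bond, and C8-C5 rises to a double bond. On the right, C6 is the carbon of an ester group with O9 as its carbonyl oxygen, and C5, C8 and O3 make up the ketene unit.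

As drawn, from left to right, this step is a loss of carbon monoxide from a furan-2,3-dione to an alpha-oxoketene.

The saddle point between the two sides and the minima on both sides were optimised at B3LYP-D3(BJ)/def2-SVP, and each further level is a single point on those geometries. What energy separates the ring from the saddle point? How far does that number differ from one level to another? And what energy separates the ring from the two separate products? Throughout, the level is B3LYP-D3(BJ)/def2-SVP in the gas phase and the energies are given in electronic energy, unless something else is named; a barrier is counted from the reactant at its lowest located minimum.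

Take the dispersion term alone: at B3LYP-D3(BJ)/def2-SVP, in electronic energy, the D3(BJ) dispersion term moves the barrier, counted from the reactant at its lowest located minimum, by 0.8 kcal/mol, which counts as about the same. Then the basis set: going from B3LYP-D3(BJ)/def2-SVP to B3LYP-D3(BJ)/def2-TZVP//B3LYP-D3(BJ)/def2-SVP, in electronic energy in the gas phase, lowers the barrier, counted from the reactant at its lowest located minimum, by 3.7 kcal/mol. A change of functional and basis set at once comes next: going from B3LYP-D3(BJ)/def2-SVP to M06-2X/6-311+G(d,p)//B3LYP-D3(BJ)/def2-SVP, in electronic energy in the gas phase, lowers the barrier, counted from the reactant at its lowest located minimum, by 2.0 kcal/mol. For a further functional, going from B3LYP-D3(BJ)/def2-SVP to PBE0-D3(BJ)/def2-TZVP//B3LYP-D3(BJ)/def2-SVP, in electronic energy in the gas phase, raises the barrier, counted from the reactant at its lowest located minimum, by 3.6 kcal/mol. And for the remaining level, going from B3LYP-D3(BJ)/def2-SVP to ωB97M-V/def2-TZVP//B3LYP-D3(BJ)/def2-SVP, in electronic energy in the gas phase, lowers the barrier, counted from the reactant at its lowest located minimum, by 1.7 kcal/mol.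

Now the barriers themselves, for this one saddle point, level by level, in the order of the shifts above. On the geometries optimised at B3LYP-D3(BJ)/def2-SVP, the saddle point's and those of the minima on both sides, the barrier in electronic energy above the reactant at its lowest located minimum in the gas phase comes to 21.1 kcal/mol at B3LYP-D3(BJ)/def2-SVP, 20.3 kcal/mol at B3LYP/def2-SVP, 17.4 kcal/mol at B3LYP-D3(BJ)/def2-TZVP, 19.1 kcal/mol at M06-2X/6-311+G(d,p), 24.7 kcal/mol at PBE0-D3(BJ)/def2-TZVP and 19.4 kcal/mol at ωB97M-V/def2-TZVP.

The two sides of the arrow remain, taken in the same order of levels. The calculation places between them a reaction energy of 13.8 kcal/mol in electronic energy between the separate, relaxed molecules of the two sides at B3LYP-D3(BJ)/def2-SVP in the gas phase. Beside it stands a reaction energy of 9.6 kcal/mol in electronic energy between the separate, relaxed molecules of the two sides at B3LYP/def2-SVP//B3LYP-D3(BJ)/def2-SVP in the gas phase. For the same ring and the same two products there is a reaction energy of 7.3 kcal/mol in electronic energy between the separate, relaxed molecules of the two sides at B3LYP-D3(BJ)/def2-TZVP//B3LYP-D3(BJ)/def2-SVP in the gas phase. Then comes a reaction energy of 5.1 kcal/mol in electronic energy between the separate, relaxed molecules of the two sides at M06-2X/6-311+G(d,p)//B3LYP-D3(BJ)/def2-SVP in the gas phase. Next stands a reaction energy of 17.1 kcal/mol in electronic energy between the separate, relaxed molecules of the two sides at PBE0-D3(BJ)/def2-TZVP//B3LYP-D3(BJ)/def2-SVP in the gas phase. The remaining level gives a reaction energy of 6.1 kcal/mol in electronic energy between the separate, relaxed molecules of the two sides at ωB97M-V/def2-TZVP//B3LYP-D3(BJ)/def2-SVP in the gas phase.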